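`C[C:6](C)=[S+:1][O-:2].c1coc([C:8]#[CH:9])n1>>C[C:6]1(C)[S:1][O:2][C:8](c2ncco2)=[CH:9]1`

`N#CC[C:6](CC#N)=[S+:1][O-:2].c1coc([C:8]#[CH:9])n1>>N#CC[C:6]1(CC#N)[S:1][O:2][C:8](c2ncco2)=[CH:9]1`

Read from left to right, both reactions drawn here are of one class: each is a 1,3-dipolar cycloaddition of a sulfine (a thiocarbonyl oxide) to an alkyne.

One change separates the two reactions: the methyl member has two methyl groups on C6, and the cyanomethyl member has two cyanomethyl groups there, each a methylene carrying a cyano group. In both members the first molecule is a sulfine: C6 is doubly bonded to S1, S1 carries the formal positive charge, and O2, bonded to S1, carries the formal negative charge. The second molecule, identical in both members, is an oxazole ring with an ethynyl group on the ring carbon between its oxygen and its nitrogen. C8 is the alkyne carbon attached to that ring, and C9 is the terminal alkyne carbon, which carries a hydrogen. Two bonds form: C6-C9 and O2-C8. No bond is drawn as breaking. C6-S1 drops to a single bond, and C9-C8 drops to a double bond. The changed groups sit directly on C6, an atom that gains a bond. Each product has a new five-membered ring made of C6, S1, O2, C8 and C9, with no formal charges left on S1 or O2. In that ring, C8 bears the oxazole and C9 its hydrogen, and C6 is a saturated carbon that still holds its two groups.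

Gaps of 1.0 kcal/mol or less are left uncalled; for either member a barrier is the height above the separated molecules; no structure is optimised anew in the solvent model: the geometries are the gas-phase ones; electronic energy and the level B3LYP-D3(BJ)/def2-SVP hold for every barrier here. The methyl member comes to a barrier of 12.3 kcal/mol in the gas phase, the cyanomethyl member to one of 9.9 kcal/mol, a gap of 2.4 kcal/mol with the cyanomethyl member as the lower. For the methyl member the barrier in a conductor-like polarizable continuum model of toluene is 13.2 kcal/mol, for the cyanomethyl member it is 11.2 kcal/mol, a gap of 2.0 kcal/mol with the cyanomethyl member as the lower. The barriers move by +0.9 kcal/mol for the methyl member and by +1.3 kcal/mol for the cyanomethyl member between the gas phase and the conductor-like model of toluene: the gap (the cyanomethyl member's barrier less the methyl member's) goes from -2.4 kcal/mol to -2.0 kcal/mol and so moves by 0.4 kcal/mol. With 562 pairs of 457 reactions of this class counted, the median size of a barrier's move is 1.6 kcal/mol, that of a gap's move 0.2 kcal/mol; 0.5 kcal/mol or less holds for eight of ten gaps; counted over the 276 pairs whose gap is called in the gas phase: the same order in the conductor-like model of toluene in 243, the other order in none, too close to call in 33; the count holds this pair too. When a further pair of the class is taken up, the gap in the conductor-like model of toluene is usually found within 0.5 kcal/mol of the gap in the gas phase; against a gap's 0.2 kcal/mol, a barrier's own median move is 1.6 kcal/mol: twice as much or more; none of these numbers says how accurate the continuum model is. For this pair the gap's move is 0.4 kcal/mol: within the 0.5 kcal/mol of eight in ten; and the order stands: the lower barrier is the cyanomethyl member's in the gas phase and in the conductor-like model of toluene.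

How often such an estimate holds was counted on some computed cases of the class; for further cases it may hold less often.

The gas-phase barriers are better taken from ωB97M-V/def2-TZVP, which on the same geometries gives 23.3 kcal/mol for the methyl member and 21.2 kcal/mol for the cyanomethyl member.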